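`C=[C:4](N)[N:8](C)[CH2:2][N:6](C)C`

On C4 sit a methylene group, held by a double bond, and an amino group; its third neighbour, N8, carries a methyl group and is tied through the methylene carbon C2 to N6, which ends the chain as a dimethylamino group: `C=[C:4](N)[N:8](C)[CH2:2][N:6](C)C>>C[N:8]=[CH2:2].C=[C:4](N)[N:6](C)C`. A carbon-nitrogen bond forms, two carbon-nitrogen bonds break and a carbon-nitrogen single bond becomes a double bond: this step and the other members of its class, steps that start from one molecule, taken from a public data set and computed anew, share this pattern of bonds. Membership goes by the changing bonds and by which of them share an atom, not by what else the molecule bears; the largest member has 10 non-hydrogen atoms. The starting material is a single open-chain molecule with three nitrogens: the amino nitrogen on C4, then N8 and N6. C2 stands between two of them, N8 and N6, and bears two hydrogens. N8 is the link between the alkene carbon C4 and C2. In this step the N8-C4 bond breaks and the C2-N6 bond breaks, so the chain comes apart into two molecules. At the saddle point C4, N8, C2 and N6 make up a ring of four atoms. C2-N8 rises to a double bond, and this gives the imine `[CH2:2]=[N:8]C`, in which C2 bears two hydrogens and N8 a methyl group. The new N6-C4 bond forms, and this gives `C=[C:4](N)[N:6](C)C`, in which the dimethylamino group stands on C4 in the place of N8. Barriers from the minimum at the reactant end of the path, in electronic energy, in the gas phase, on geometries optimised at B3LYP-D3(BJ)/def2-SVP. This step's barrier is 64.6 kcal/mol at M06-2X/def2-TZVP and 63.3 kcal/mol at ωB97M-V/def2-TZVP: it moves by -1.3 kcal/mol. In its class, 162 steps computed alike, the same change comes to -1.2 kcal/mol in the median and to between -1.9 kcal/mol and -0.5 kcal/mol in eight of ten: this step lies inside that span. For a next step of this class computed alike, add the class's median to its barrier at M06-2X/def2-TZVP and allow 0.7 kcal/mol either way for the barrier at ωB97M-V/def2-TZVP: of the steps counted, eight of ten or more bear that out. With nothing added this step's barriers at M06-2X/def2-TZVP and at ωB97M-V/def2-TZVP lie 1.3 kcal/mol apart; adding the median gives 63.4 kcal/mol and leaves 0.1 kcal/mol: within the allowance. This step is one of the 162 steps counted.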